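`C[C:4](C)=[C:8]=O.CC(=O)N(C)[C:5]#[C:9]C(F)(F)F`

Which bonds does this step make, which does it change, and what sits at each reacting atom? Two methyl groups sit on C4 of the ketene `C[C:4](C)=[C:8]=O`, and C8 beside it carries the oxygen. C5 of the alkyne `CC(=O)N(C)[C:5]#[C:9]C(F)(F)F` bears a nitrogen with a methyl and an acetyl group on it, and C9 bears the trifluoromethyl group. The product side is `CC(=O)N(C)[C:5]1=[C:9](C(F)(F)F)[C:4](C)(C)[C:8]1=O`. The step drawn here, read from left to right, is a [2+2] cycloaddition of a ketene with an alkyne to a cyclobutenone.

None of the three molecules carries a formal charge, and none of the four labelled carbons bears a hydrogen on either side. Two bonds form. C4-C9 joins the ketene carbon with the two methyl groups to the alkyne carbon with the trifluoromethyl group. C8-C5 joins the ketene carbon with the oxygen to the alkyne carbon with the nitrogen. C4-C8 drops to a single bond. C5-C9, a triple bond in the alkyne, is a double bond in the cyclobutenone. The product contains a four-membered ring. In the cyclobutenone, C4 has four carbon neighbours, and C8 is a ketone carbon flanked by C4 and C5. The trifluoromethyl group on C9 stands one ring atom away from C8, and the nitrogen on C5 stands one ring atom away from C4.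

By reaction energy is meant the difference between the separate, relaxed molecules of the two sides; all energies are electronic energies in the gas phase; the two levels differ in how the energy is computed, not in the structures: the geometries are those of B3LYP-D3(BJ)/def2-SVP. At M06-2X/def2-TZVP this step's reaction energy is -46.6 kcal/mol; at ωB97M-V/def2-TZVP it is -51.2 kcal/mol; that is a shift of -4.6 kcal/mol. Within the class, over 108 counted steps, the same change of level shifts the reaction energy by -3.8 kcal/mol in the median, by -4.7 kcal/mol to -2.8 kcal/mol in eight of ten; this step, one of those counted, lies inside that span. With a further step of this class in hand, the class's rule gives that step's reaction energy at ωB97M-V/def2-TZVP as the one at M06-2X/def2-TZVP less 3.8 kcal/mol, with a margin of 1.0 kcal/mol (how far that span reaches from its median); what the margin covers is the shift's spread among the counted steps, not the error of either level. Worked on this step, -46.6 kcal/mol less 3.8 kcal/mol makes -50.4 kcal/mol; at ωB97M-V/def2-TZVP the calculation gives -51.2 kcal/mol; the two values lie 0.8 kcal/mol apart, inside the margin; the rule aside, 4.6 kcal/mol separates the value at M06-2X/def2-TZVP from the value at ωB97M-V/def2-TZVP.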